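`O=[C:3]1[CH2:6][C@:5](c2cccc(F)c2)(C(F)(F)F)[O:2]1`

The bonds to watch are C6-C5, O2-C3, C6-C3 and C5-O2, all four in this reaction: `O=[C:3]1[CH2:6][C@:5](c2cccc(F)c2)(C(F)(F)F)[O:2]1>>O=[C:3]=[CH2:6].Fc1cccc([C:5](C(F)(F)F)=[O:2])c1`. The step drawn here, read from left to right, is a [2+2] cycloreversion of a beta-lactone to a ketene and a carbonyl compound.

Start on the left, with what you would have in the flask. The starting material is a beta-lactone, a four-membered ring of one oxygen and three carbons. Walk round that ring by label. O2 is the ring oxygen. It is joined to C3, the carbonyl carbon, which also carries the carbonyl oxygen outside the ring. C3 is joined to C6, a methylene carbon with two hydrogens on it. C6 is joined to C5, and C5 is bonded back to O2, which completes the walk.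

C5 is where the substituents are. It is a quaternary carbon: besides its ring bonds to C6 and O2, it carries a trifluoromethyl group and a phenyl ring with a fluorine in the meta position. It is drawn with a defined configuration. The other two carbons of the ring are plain by comparison, with the carbonyl oxygen on C3 and two hydrogens on C6.

Now the changes, bond by bond. C6-C5 breaks, which parts the methylene carbon from the substituted carbon. O2-C3 breaks, which parts the ring oxygen from the carbonyl carbon. The ring atoms then fall into two pairs: C3 with C6, and C5 with O2.

Take the pair C3 and C6. C6-C3 rises to a double bond. C3 keeps its carbonyl oxygen, so it ends up with two double bonds, and this small fragment is ketene, with a methylene end at C6.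

Take the pair C5 and O2. C5-O2 rises to a double bond. O2 is now the carbonyl oxygen of the second product, a ketone. C5 is its carbonyl carbon and keeps the trifluoromethyl group and the fluorinated phenyl ring, both unchanged. C5 has three neighbours in that ketone, and its drawn configuration is gone.

So one molecule goes in and two come out. How far have the two breaking bonds come at the saddle point, and where does this step stand among its own kind?

How far a bond has come means the share that it has made of its change in Wiberg bond order between the path's two ends; energies are electronic, at B3LYP-D3(BJ)/def2-SVP, in the gas phase, counted from the minimum at the reactant end of the path. The step has a barrier of 53.0 kcal/mol and a reaction energy of +25.3 kcal/mol. At the saddle point C6-C5 measures 2.18 Å (bond order 0.37) and O2-C3 measures 1.85 Å (bond order 0.38). The 143 steps of its class, computed alike, have a median of 62% for how far the two breaking bonds have come at the saddle point, and eight of ten lie between 55% and 68%; here it is 62% on the mean: this step lies inside that span. Halved at the median of their reaction energies, +25.4 kcal/mol, these steps show a median of 57% at the saddle points of the less uphill half and of 65% in the other half: in this class the bonds have come less far at the saddle points of the less uphill steps; this step is of the less uphill half. Taken class by class, 87 classes computed alike: the classes' saddle points lie at a median of 27% in the third with the most downhill median reaction energies (-107.9 kcal/mol to -31.5 kcal/mol), 39% in the middle third, 51% in the third at the uphill end (-9.5 kcal/mol to +39.7 kcal/mol); this step's class, at +25.4 kcal/mol, belongs to the last third; for related steps textbooks know this direction, the more downhill the earlier the saddle point, as the Hammond postulate.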